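The outer carbon of the exocyclic double bond carries a methyl group and a dimethylamide group, the latter bonded through its carbonyl carbon, and the step is drawn as `C/C(C(=O)N(C)C)=[C:4]1/[CH2:1][C:7](=O)[O:3]1>>CC(C(=O)N(C)C)=[C:4]=[CH2:1].O=[C:7]=[O:3]`. The step drawn here, read from left to right, is a loss of carbon dioxide from a 4-alkylidene beta-lactone to an allene. The inner carbon of that double bond is C4, and it stands in a ring of four members with C1, C7 and O3. C4 is bonded to the ring oxygen O3 and to C1, a methylene carbon with two hydrogens. C1 is joined to C7, the lactone carbonyl carbon, which carries a doubly bonded oxygen outside the ring and a single bond to O3. Two ring bonds break, C1-C7 and O3-C4, and the ring opens into two molecules. C1-C4 rises to a double bond, and C7-O3 rises to a double bond. C4 now bears two double bonds and no other substituent, with C1 as the methylene end of the allene, while C7 bears two doubly bonded oxygens in carbon dioxide. Geometries from B3LYP-D3(BJ)/def2-SVP; on them electronic energies in the gas phase, barriers from the reactant at its lowest located minimum. This step's barrier is 45.6 kcal/mol at B3LYP-D3(BJ)/def2-SVP and 50.3 kcal/mol at ωB97M-V/def2-TZVP: it moves by +4.7 kcal/mol. The 62 steps of its class computed alike show +3.9 kcal/mol in the median for that change, eight of ten between +3.3 kcal/mol and +4.5 kcal/mol: this step lies over the upper end of that span. The barrier at ωB97M-V/def2-TZVP of a next step computed alike is estimated by its barrier at B3LYP-D3(BJ)/def2-SVP with the class's median added, give or take 0.6 kcal/mol: eight of ten or more of the counted steps lay inside. Before anything is added, this step's two barriers stand 4.7 kcal/mol apart; the sum comes to 49.5 kcal/mol with the median, 0.8 kcal/mol away: outside the allowance. The 62 steps counted include this step.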